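`CCOC(=O)[C:2]1=[C:7](C(F)(F)F)[C@H:6]2CC[C@@H:5]1[C:4]2=[O:1]>>CCOC(=O)[C:2]1=[CH:5]CC[CH:6]=[C:7]1C(F)(F)F.[C-:4]#[O+:1]`

`CC(=O)OC[C:2]1=[C:7](C(F)(F)F)[C@H:6]2CC[C@@H:5]1[C:4]2=[O:1]>>CC(=O)OC[C:2]1=[CH:5]CC[CH:6]=[C:7]1C(F)(F)F.[C-:4]#[O+:1]`

Read from left to right, both reactions drawn here are of one class: each is a cheletropic loss of carbon monoxide from a cyclic ketone to a diene.

The ethoxycarbonyl member and the acetoxymethyl member differ at one place: the group on C2. In the ethoxycarbonyl member, C2 carries the carbonyl carbon of an ester directly, with an ethyl group on the ester oxygen. In the acetoxymethyl member, C2 carries a methylene carbon, and that carbon carries the oxygen of an acetate ester. The rest of the two drawings is the same. Each molecule is a bridged ketone: a six-membered ring of C2, C7, C6, two methylene carbons and C5, with the carbonyl carbon C4 spanning C5 and C6 as a one-atom bridge. C2 and C7 share the double bond of that ring, and C7 bears a trifluoromethyl group. In both reactions two bonds break, C6-C4 and C5-C4, and C4 leaves with O1 as carbon monoxide. In the six-membered ring that remains, C2-C5 rises to a double bond, C6-C7 rises to a double bond, and C7-C2 drops to a single bond; in the carbon monoxide that leaves, C4-O1 rises to a triple bond. The changed group sits on C2, which is bonded to C5, one of the two carbons that part from C4; C2 itself has no bond that breaks. The products are carbon monoxide and a six-membered ring diene that carries the changed group on C2 and the trifluoromethyl group on C7.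

No lower barrier is named where the two lie within 1.0 kcal/mol; electronic energy and the gas phase hold for every barrier here; the two barriers have one kind of zero: the reactant at its lowest located minimum; each structure is the one optimised at B3LYP-D3(BJ)/def2-SVP, whatever the level of its energy.

For the ethoxycarbonyl member the barrier at M06-2X/def2-TZVP is 32.0 kcal/mol, for the acetoxymethyl member it is 34.4 kcal/mol; the ethoxycarbonyl member's is the lower by 2.4 kcal/mol.

At ωB97M-V/def2-TZVP the calculation gives 35.0 kcal/mol for the ethoxycarbonyl member and 37.3 kcal/mol for the acetoxymethyl member: the ethoxycarbonyl member has the lower one, by 2.3 kcal/mol.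

Between M06-2X/def2-TZVP and ωB97M-V/def2-TZVP the two barriers move by +3.0 kcal/mol (the ethoxycarbonyl member) and +2.9 kcal/mol (the acetoxymethyl member); with its sign, as the acetoxymethyl member's barrier less the ethoxycarbonyl member's, the gap reads +2.4 kcal/mol and then +2.3 kcal/mol: a move of 0.1 kcal/mol.

Taking the counted pairs of the class together, 320 pairs of 264 reactions, 2.4 kcal/mol is the median size of a barrier's move and 0.2 kcal/mol that of a gap's; eight of ten gaps move by 0.4 kcal/mol or less; among the 144 pairs with a called gap at M06-2X/def2-TZVP the order is the same at ωB97M-V/def2-TZVP for 123, the other way round for none and too close to call for 21; the count holds this pair too.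

For a further pair of this class, the gap at M06-2X/def2-TZVP stands for the gap at ωB97M-V/def2-TZVP, give or take 0.4 kcal/mol in eight cases of ten; the barriers themselves move at least twice as far: 2.4 kcal/mol in the median against 0.2 kcal/mol; the 0.4 kcal/mol comes from the spread of the gaps' moves and holds nothing of the error of either level.

For this pair the gap's move is 0.1 kcal/mol: within the 0.4 kcal/mol of eight in ten; the order of the two holds, with the ethoxycarbonyl member the lower at M06-2X/def2-TZVP as at ωB97M-V/def2-TZVP.

How often such an estimate holds was counted on some computed cases of the class; for further cases it may hold less often.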